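What sits at the reacting atoms? Read it off `CC[C:6](C)=[N+:9]=[N-:7].N#CC[CH:8]=[CH2:3]>>CC[C@:6]1(C)[N:9]=[N:7][C@H:8](CC#N)[CH2:3]1`. The step drawn here, read from left to right, is a 1,3-dipolar cycloaddition of a diazo compound to an alkene. Which molecule is the diazo compound? It is the one on the far left: C6 carries a methyl group and an ethyl group and is doubly bonded to N9, and N9 is doubly bonded to the end nitrogen, N7. N9 bears a formal positive charge, N7 a formal negative one. And the alkene? You have a double bond between C3, a methylene end, and C8, which holds one hydrogen and a cyanomethyl group. The product is one neutral molecule with a ring of five atoms: C6, N9, N7, C8 and C3. Which bonds are new? C6-C3 forms, joining the diazo carbon to the methylene end, and N7-C8 forms, joining the end nitrogen to the carbon with the cyanomethyl group. What of the old double bonds? C6-N9 drops to a single bond, and C3-C8 drops to a single bond. Now look at the ring carbons: C6 holds methyl, ethyl, N9 and C3, and C8 holds hydrogen, cyanomethyl, N7 and C3. Each of the two is a stereocentre, drawn with a defined configuration. Reaction energies are differences between the separate, relaxed molecules of the two sides; electronic energies in the gas phase are used throughout; the geometries come from B3LYP-D3(BJ)/def2-SVP and stay the same at both levels. This step's reaction energy is -40.3 kcal/mol at M06-2X/def2-TZVP and -44.5 kcal/mol at ωB97M-V/def2-TZVP; that is a shift of -4.2 kcal/mol. Among the 719 steps counted for this class, shifts run from -4.9 kcal/mol to -3.6 kcal/mol in eight cases of ten, with a median of -4.3 kcal/mol; this step, one of those counted, lies inside that span. For a further step in this class, its reaction energy at M06-2X/def2-TZVP less 4.3 kcal/mol stands for the one at ωB97M-V/def2-TZVP, allowing 0.7 kcal/mol, as far as that span reaches from the median; such a margin covers the move from one level to the other and says nothing of the error left at the second. Worked on this step, -40.3 kcal/mol less 4.3 kcal/mol makes -44.6 kcal/mol; the value computed at ωB97M-V/def2-TZVP is -44.5 kcal/mol; 0.1 kcal/mol apart, inside the margin.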